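Groups first, as drawn in `O=[C:9]1[CH:2]=[C:1](c2ccccc2)[C@H:6]1c1cccnc1>>O=[C:9]=[CH:2]/[C:1](c1ccccc1)=[CH:6]\c1cccnc1`: a phenyl ring stands on C1, a pyridine ring stands on C6, and the carbonyl carbon C9 is bonded to both C2 and C6.

The step drawn here, read from left to right, is an electrocyclic ring opening of a cyclobutenone to a vinylketene.

Note to self: get the connectivity of the reactant straight. The ring has four carbons, C9, C2, C1 and C6, in that order around it, and C6 closes back onto C9. C9 bears the ring's only exocyclic double bond, the one to oxygen. C2 bears one hydrogen and is joined to C1 by the ring's carbon-carbon double bond. C1 has no hydrogen; its substituent is the phenyl ring, attached by a single bond. C6 is the saturated ring carbon, with one hydrogen and the pyridine ring, and it is the one stereocentre in the drawing. The pyridine ring is attached through a carbon one atom removed from its nitrogen, so that nitrogen is not directly bonded to C6.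

Now the bond changes. One bond breaks, C9-C6, and that opens the ring. No new sigma connection appears anywhere, and reactant and product are isomers. The other three changes are changes of order. C9-C2 rises to a double bond. C2-C1 drops to a single bond. C1-C6 rises to a double bond.

The product is an open chain. Its new features are the ketene unit, in which C9 bears double bonds to both oxygen and C2, and the new alkene C1-C6, with the phenyl ring on C1 and the pyridine ring and a hydrogen on C6. The stereocentre at C6 is gone, and the new alkene is drawn with a defined geometry.

Both barriers count from the minimum at the reactant end of the path, at B3LYP-D3(BJ)/def2-SVP, with geometries and harmonic frequencies of that level, as an ideal gas at 298.15 K and 1 atm; in this class one molecule passes through the saddle point.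

Added here are the changes in zero-point energy and thermal enthalpy and the entropy term, which is minus the temperature times the change in entropy.

A correction of -1.5 kcal/mol leads from 24.5 kcal/mol in electronic energy to 23.0 kcal/mol in free energy.

Over 96 counted reactions of the class: a median of -1.4 kcal/mol, -2.0 kcal/mol to -1.0 kcal/mol for four in five; here it lies inside that range.

A margin of 0.6 kcal/mol around the electronic barrier less 1.4 kcal/mol took in at least four in five of these reactions: keep it for a further reaction.

What the median correction gives here, 23.1 kcal/mol, misses the computed 23.0 kcal/mol by 0.1 kcal/mol: inside the margin.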